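What happens in this step, and how high is its barrier?

Start with what the drawing shows at the reacting atoms: `[CH:7]#[N+:6][O-:2].COC(=O)[C:8](C(F)(F)F)=[O:3]>>COC(=O)[C@:8]1(C(F)(F)F)[O:2][N:6]=[CH:7][O:3]1`.

As drawn, from left to right, this step is a 1,3-dipolar cycloaddition of a nitrile oxide to a carbonyl group.

In the nitrile oxide `[CH:7]#[N+:6][O-:2]`, C7 bears one hydrogen and a triple bond to N6. N6 carries the positive formal charge, and O2, bonded to N6, carries the negative one. In `COC(=O)[C:8](C(F)(F)F)=[O:3]`, the carbonyl carbon C8 is double-bonded to O3. C8 also carries a trifluoromethyl group and a methyl ester group, whose own carbonyl carbon is bonded directly to C8.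

Two bonds form. C7-O3 joins the carbon end of the nitrile oxide to the carbonyl oxygen, and O2-C8 joins its oxygen end to the carbonyl carbon. C7-N6, triple as drawn in the reactant, is double in the product, and O3-C8 drops to a single bond.

New in `COC(=O)[C@@:8]1(C(F)(F)F)[O:3][CH:7]=[N:6][O:2]1` is a five-membered ring closed by those two bonds, with the formal charges on N6 and O2 gone. C8 now bears two ring oxygens beside its two groups, and C7 bears its hydrogen, O3 and the double bond to N6.

In this class two molecules meet at the saddle point; level, geometries and harmonic frequencies: B3LYP-D3(BJ)/def2-SVP, gas phase; both barriers count from the separated molecules.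

At absolute zero the vibrations still hold energy, the zero-point energy; its change up to the saddle point corrects the electronic barrier.

This step's barrier: 6.3 kcal/mol in electronic energy, 7.7 kcal/mol with zero-point energy; the correction is +1.4 kcal/mol.

Over 69 counted steps of the class: a median correction of +1.0 kcal/mol, +0.7 kcal/mol to +1.7 kcal/mol for four in five; this step's correction lies inside that range.

With only the electronic barrier of a further step in hand: add 1.0 kcal/mol, keep 0.7 kcal/mol as margin; at least four of five counted steps lay inside.

The rule's answer for this step is 7.3 kcal/mol, the calculated barrier 7.7 kcal/mol; they part by 0.4 kcal/mol: inside the margin.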